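The reactant `C[c:8]1[n:5][nH:9][c:6](=O)[nH:2]1` is a ring of five atoms. C8 carries a methyl group and sits between N5 and N2. C6 carries the carbonyl oxygen and sits between N2 and N9. Both N2 and N9 bear a hydrogen, and the one on N2 is H2. With labels the step is `C[c:8]1[n:5][nH:9][c:6](=O)[nH:2]1>>[H]/[N:9]=[N:5]/[C:8](C)=[N:2]\[CH:6]=O`.

Which bonds must change? In the product `[H]/[N:9]=[N:5]/[C:8](C)=[N:2]\[CH:6]=O` the ring is open. N9-C6 breaks, N2-H2 breaks, and C6-H2 forms, so that C6 ends as a formyl carbon still attached to N2. H2 moves from N2 to the neighbouring atom C6. The methyl group and the carbonyl oxygen keep their places.

What would one expect from the structures alone? The forecaster reasoned that opening the ring means giving up a bond between nitrogen and carbonyl carbon that has partial double-bond character. It expected the shift of H2 to the neighbouring atom to pass through a tight arrangement of three centres with poor overlap. The forecaster thought that C6 would accept the hydrogen only once the ring had opened. The ring bond should therefore stretch ahead of the hydrogen transfer, and the path was expected to show two stages through a single transition state. The forecaster judged that the open product would lie above the ring, so the transition state should come late. On the cost, it guessed a figure for a ring opening joined to a constrained hydrogen shift.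

How are the quantities along the path defined? For the energies, what follows is electronic energy at B3LYP-D3(BJ)/def2-SVP in the gas phase wherever nothing else is named, with each barrier counted from the minimum at the reactant end of the path. For the bonds, the bond orders are of Wiberg's kind, in the IAO basis and the charges are IAO charges.

Where does H2 stand on the way up, and what has the ring bond done there? The calculation finds that at 26% of the stretch of the path in which the bonds change the electronic energy at B3LYP-D3(BJ)/def2-SVP in the gas phase is 83.6 kcal/mol above the minimum at the reactant end of the path, with C6-H2 at 1.29 Å (bond order 0.43), N2-H2 at 1.52 Å (0.32), N9-C6 at 1.48 Å (0.89).

Where is the top? According to the calculation, the transition state comes at 34% of the stretch of the path in which the bonds change. On its position: the blind forecast that the transition state would be late does not hold: judged by how far the bond changes have come, the transition state is central.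

How high is it? The calculation gives a barrier of 85.9 kcal/mol in electronic energy above the minimum at the reactant end of the path at B3LYP-D3(BJ)/def2-SVP in the gas phase. On the same geometries it gives a barrier of 86.7 kcal/mol in electronic energy above the minimum at the reactant end of the path at ωB97M-V/def2-TZVP//B3LYP-D3(BJ)/def2-SVP in the gas phase. On the height: the blind forecast of 65.0 kcal/mol for the barrier in electronic energy above the minimum at the reactant end of the path at B3LYP-D3(BJ)/def2-SVP in the gas phase came out 20.9 kcal/mol too low.

Do the three bonds change one after the other? For the bond that H2 leaves, N2-H2 is half changed at 21% of the stretch of the path in which the bonds change. For the bond that it makes, C6-H2 is half changed at 26% of that stretch. For the ring bond, N9-C6 is half changed at 55% of that stretch. On the sequence: the blind forecast that N9-C6 would change before C6-H2 along the path does not hold: along the path N9-C6 lags behind C6-H2. As for the bond from N2 to the hydrogen, along the path N9-C6 lags behind N2-H2.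

Does that spacing divide the path? On the shape: the blind forecast that the path would run in two stages does not hold: the path runs in one stage.

What remains is the product end, where the thing to look at is the distance between N9 and C6. The calculation finds that at 99% of the stretch of the path in which the bonds change the electronic energy at B3LYP-D3(BJ)/def2-SVP in the gas phase is 69.1 kcal/mol above the minimum at the reactant end of the path, with C6-H2 at 1.14 Å (bond order 0.85), N2-H2 at 2.06 Å (0.01), N9-C6 at 2.12 Å (0.17).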